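Student: How close can somebody come to the transition state of this ring fragmentation when only the drawn structures are at hand?

Let us begin with what the forecaster could see, and what not. It had the drawn reaction, `O=C[c:4]1[n:3][cH:1][n:9][o:5]1>>[N+:9]([O-:5])#[CH:1].O=C[C:4]#[N:3]`, the list of the bonds that change, and the kind of calculation that would follow. It saw no energy, no distance and no bond order from that calculation.

Read the structures with me. The reactant `O=C[c:4]1[n:3][cH:1][n:9][o:5]1` is a ring of five atoms that carries a formyl group on C4. In the ring, C4 is bonded to N3 and to O5, N3 is bonded to C1, C1 to N9, and N9 to O5. The products are `[CH:1]#[N+:9][O-:5]`, made of C1, N9 and O5, and `[N:3]#[C:4]C=O`, which keeps C4, N3 and the formyl group. To get from the ring to these two molecules, N3-C1 breaks and C4-O5 breaks. All five reacting atoms belong to the ring itself.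

Now the reasoning of the forecaster. It reasoned that the ring would give up two single bonds in exchange for extra multiple bonding in two small molecules. The forecaster thought that one of these molecules, the one built from C1, N9 and O5, would be high in energy. It therefore expected a step that costs much energy, and it expected the transition state to be late for that reason. For the barrier the forecaster argued that nothing would compensate for opening the ring, so it expected a value above that of ordinary pericyclic steps. On the two distances, the forecaster held that the formyl group would pull electron density from C4 and would weaken the carbon-oxygen bond. It also expected O5 to take on negative character on the way to the product. From this it guessed that C4-O5 would be the more stretched bond at the transition state, and it guessed that N3-C1 would be somewhat shorter.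

Then the calculation. We start with geometry. In the ring the calculation gives N3-C1 at 1.37 Å at the reactant end of the path and C4-O5 at 1.34 Å. At the saddle point it finds N3-C1 at 1.94 Å and C4-O5 at 2.37 Å at the transition state. For what is left of these bonds we need a definition: by bond order is meant the Wiberg bond order in the IAO basis, by charge the IAO charge, at B3LYP-D3(BJ)/def2-SVP. With that settled, the bond order of N3-C1 at the transition state, 0.39, is larger than that of C4-O5, 0.17. As for the sequence, along the path C4-O5 changes before N3-C1, and the path runs in one stage. The oxygen atom can be followed as well: the calculation gives a charge of -0.13 e on O5 at the reactant end of the path and a charge of -0.33 e on O5 at the transition state.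

Now the question of height arises, and a convention comes with it: unless something else is named, an energy here is an electronic energy at ωB97M-V/def2-TZVP on geometries from B3LYP-D3(BJ)/def2-SVP in the gas phase, and a barrier is counted from the minimum at the reactant end of the path. The calculation gives a 75.4 kcal/mol barrier in electronic energy above the minimum at the reactant end of the path at ωB97M-V/def2-TZVP//B3LYP-D3(BJ)/def2-SVP in the gas phase. For the whole step it gives a reaction energy of 56.4 kcal/mol in electronic energy between the minima at the two ends of the path at ωB97M-V/def2-TZVP//B3LYP-D3(BJ)/def2-SVP in the gas phase.

That leaves the guesses, taken one at a time. On where the saddle point lies along the path: the blind forecast that the transition state would be late holds: the saddle point is late. On the carbon-nitrogen distance: the blind forecast of 1.95 Å for N3-C1 at the transition state came out 0.01 Å too long, which counts as a hit. On the carbon-oxygen distance: the forecast of 2.05 Å for C4-O5 came out 0.32 Å too short. On the height of the climb: the blind forecast of 58.0 kcal/mol for the barrier in electronic energy above the minimum at the reactant end of the path at ωB97M-V/def2-TZVP//B3LYP-D3(BJ)/def2-SVP in the gas phase came out 17.4 kcal/mol too low.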